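`[H]/N=[C:5]1\C[NH:6][CH2:1][N:7]1O`

Which bonds, N6-C5, N7-C5, C1-N6 and C1-N7, change in `[H]/N=[C:5]1\C[NH:6][CH2:1][N:7]1O>>O[N:7]=[CH2:1].[H]/N=[C:5]1\C[NH:6]1`, what barrier does this step have in two kinds of calculation on the same geometries, and what is to be allowed for on a next step of its class? In this step a carbon-nitrogen bond forms, two carbon-nitrogen bonds break and a carbon-nitrogen single bond becomes a double bond; the steps of its class, steps that start from one molecule, taken from a public data set and computed anew, all share this pattern of bonds between the same elements. Of a structure only the changing bonds, and which of them have an atom in common, decide on membership; 10 non-hydrogen atoms is the largest member's size. The reactant is a single five-membered ring, with C5, an unlabelled methylene carbon, N6, C1 and N7 in sequence around it. C5 carries an exocyclic double bond to an imine nitrogen that bears one hydrogen, and its ring neighbours are N7 and the unlabelled methylene carbon. N6 is a secondary amine nitrogen with one hydrogen, bonded to that methylene carbon and to C1. C1 is a methylene carbon bridging N6 and N7. N7 bears a hydroxy group beside its two ring bonds. N7-C5 breaks and C1-N6 breaks, which cuts C1 and N7 out of the ring as a separate molecule, and C1-N7 rises to a double bond. That molecule is the oxime of formaldehyde. N6-C5 forms across the remaining atoms and closes a new three-membered ring of C5, N6 and the unlabelled methylene carbon. The geometries come from B3LYP-D3(BJ)/def2-SVP; the barriers, electronic energies in the gas phase, count from the minimum at the reactant end of the path. This step's barrier reads 90.7 kcal/mol at B3LYP/def2-SVP and 90.4 kcal/mol at B3LYP-D3(BJ)/def2-SVP, a move by -0.3 kcal/mol. For that change the class's median is -0.7 kcal/mol over 162 steps computed alike; eight of ten lie between -1.6 kcal/mol and +0.2 kcal/mol; this step lies inside that span. The class moves by -0.7 kcal/mol in the median, by less than its allowance; on a single step the median may help or not; the barrier at B3LYP-D3(BJ)/def2-SVP of a next step computed alike is estimated by its barrier at B3LYP/def2-SVP with the class's median added, give or take 0.9 kcal/mol: eight of ten or more of the counted steps lay inside. On this step itself the barrier at B3LYP/def2-SVP lies 0.3 kcal/mol from the one at B3LYP-D3(BJ)/def2-SVP; the median added brings it to 90.0 kcal/mol, 0.4 kcal/mol away: within the allowance; for this one step adding the median widens the miss. This step is one of the 162 steps counted.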